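`COC(=O)[C:3]1=[C:4](C(F)(F)F)[N:6](C)[C:8](=[O:1])[C:2]1=O>>COC(=O)[C:3](/[C:4](C(F)(F)F)=[N:6]/C)=[C:2]=O.[C-:8]#[O+:1]`

`COC(=O)[C:3]1=[C:4](c2ccc(F)cc2)[N:6](C)[C:8](=[O:1])[C:2]1=[O:9]>>COC(=O)[C:3](/[C:4](c1ccc(F)cc1)=[N:6]/C)=[C:2]=[O:9].[C-:8]#[O+:1]`

Each of the two reactions drawn here, read from left to right, is a loss of carbon monoxide from a pyrrole-2,3-dione to an imidoylketene.

The trifluoromethyl member and the 4-fluorophenyl member share a five-membered ring built from C2, C3, C4, N6 and C8. In each reactant, C8 carries the carbonyl oxygen O1 and C2 carries a second carbonyl oxygen, which is labelled O9 in the drawing of the 4-fluorophenyl member. N6 bears a methyl group, C3 bears a methyl ester group, and a double bond joins C3 to C4. In both reactions N6-C8 and C8-C2 break, and no new bond forms between atoms that were previously unconnected. Breaking these two bonds opens the ring and releases C8 with O1 as carbon monoxide, in which C8-O1 is drawn as a triple bond. In the remaining chain, N6-C4 rises to a double bond, C3-C4 drops to a single bond and C2-C3 rises to a double bond. Each member therefore gives carbon monoxide and an open-chain imidoylketene, in which C3 bears the methyl ester group and N6 keeps its methyl group. The one group that is changed sits on C4: trifluoromethyl in the trifluoromethyl member, 4-fluorophenyl in the 4-fluorophenyl member. C4 is an end of neither breaking bond, but it is bonded directly to N6, an end of N6-C8. The group stays on C4 in the product.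

Both members' barriers are counted from the reactant at its lowest located minimum; both levels use one set of geometries, optimised at B3LYP-D3(BJ)/def2-SVP; the barriers are given in electronic energy, in the gas phase; no lower barrier is named where the two lie within 1.0 kcal/mol.

At B3LYP-D3(BJ)/def2-SVP, the trifluoromethyl member has a barrier of 43.3 kcal/mol and the 4-fluorophenyl member one of 46.0 kcal/mol, a gap of 2.7 kcal/mol with the trifluoromethyl member as the lower.

At ωB97M-V/def2-TZVP the calculation gives 41.1 kcal/mol for the trifluoromethyl member and 42.8 kcal/mol for the 4-fluorophenyl member, a gap of 1.7 kcal/mol with the trifluoromethyl member as the lower.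

The change from B3LYP-D3(BJ)/def2-SVP to ωB97M-V/def2-TZVP moves the trifluoromethyl member's barrier by -2.2 kcal/mol and the 4-fluorophenyl member's by -3.2 kcal/mol; the gap between the two, counted as the 4-fluorophenyl member's barrier less the trifluoromethyl member's, changes from +2.7 kcal/mol to +1.7 kcal/mol, by 1.0 kcal/mol.

Taking the counted pairs of the class together, 202 pairs of 139 reactions, 2.7 kcal/mol is the median size of a barrier's move and 0.5 kcal/mol that of a gap's; eight of ten gaps move by 1.0 kcal/mol or less; the order that is called at B3LYP-D3(BJ)/def2-SVP, in 139 pairs, stands at ωB97M-V/def2-TZVP in 118, is turned round in none and is too close to call in 21; this pair is one of those counted.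

With a further pair of the class in view, what the gap is at B3LYP-D3(BJ)/def2-SVP serves as the estimate at ωB97M-V/def2-TZVP, and eight of ten stay within 1.0 kcal/mol of that; a single barrier is another matter: its median move, 2.7 kcal/mol, is at least twice the gap's, 0.5 kcal/mol; the 1.0 kcal/mol comes from the spread of the gaps' moves and says nothing of the error of either level.

Worked on this pair: a move of 1.0 kcal/mol, within the allowance of 1.0 kcal/mol; and the order stands: the lower barrier is the trifluoromethyl member's at B3LYP-D3(BJ)/def2-SVP and at ωB97M-V/def2-TZVP.

How often such an estimate holds was counted on some computed cases of the class; for further cases it may hold less often.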